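What could a forecaster know here? It could see the structures, the bonds marked as changing, the level and the medium; it could see no number from the calculation, no length, no energy, no bond order. The step on the page is `COC(=O)[c:8]1oc(=O)[cH:6][cH:4][cH:9]1.CO[C:5]#[C:1]C>>COC(=O)[C@@:8]12OC(=O)[C@@H:6]([CH:4]=[CH:9]1)[C:1](C)=[C:5]2OC`. The step drawn here, read from left to right, is a Diels-Alder reaction of a 2-pyrone with an alkyne. Partner A is `COC(=O)[c:8]1[cH:9][cH:4][cH:6]c(=O)o1`, which bears C4, C6, C8 and C9, and partner B is `C[C:1]#[C:5]OC`, which bears C1 and C5.

Read the drawing atom by atom. Partner A is a six-membered ring holding one ring oxygen. C8 carries the ester group and is bonded to that ring oxygen, and C6 stands next to the lactone carbonyl. C4 and C9 lie between C6 and C8 on the carbon side of the ring. Partner B is a triple bond between C1 and C5, with a methyl group on C1 and a methoxy group on C5. Two bonds form, C6-C1 and C8-C5. In the drawn product C4-C9 rises to a double bond, C6-C4 and C9-C8 drop to a single bond, and C1-C5 is drawn double. One convention is needed for everything said on bonds: by bond order is meant the Wiberg bond order in the IAO basis, by charge the IAO charge, at B3LYP-D3(BJ)/def2-SVP.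

From the drawing alone, what was there to reason with? The forecaster reasoned that partner A was poor in electrons, with the lactone carbonyl beside C6 and the ester group on C8. It reasoned that the methoxy group on C5 pushed density onto C1. The forecaster concluded that C6 and C8 were the electrophilic ends and that C1 was the nucleophilic alkyne carbon. It judged C1 and C6 the best electronic match, so C6-C1 should be the short contact at the transition state. It thought C5 the weaker nucleophile and expected the groups on C8 to stand in the way, so C8-C5 should be clearly longer. It reasoned that an alkyne would be sluggish and that partner A would have to give up its delocalization. It expected the donor-acceptor match and the gain of a bridged lactone to keep the step accessible. The forecaster pictured one new bond well started and the other trailing. It concluded that the transition state should be central.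

What must be settled, then, and in what order? Begin with the path itself: is there any intermediate to reckon with? The path has a single stage.

So there is one saddle point to inspect, and the contacts at it are the next thing to pin down. The optimised structure has a C6-C1 distance of 2.32 Å at the transition state, to be set beside a C6-C1 distance of 1.54 Å at the product end of the path. The blind forecast of 2.15 Å for C6-C1 at the transition state is 0.17 Å shorter than the calculated value. The second contact comes out with a C8-C5 distance of 2.17 Å, to be set beside a C8-C5 distance of 1.54 Å at the product end of the path. The blind forecast of 2.65 Å for C8-C5 at the transition state is 0.48 Å longer than the calculated value. Which of the two contacts is the tighter? C8-C5 at the transition state, 2.17 Å, is shorter than C6-C1, 2.32 Å. The blind forecast that C6-C1 would be the shorter contact does not hold.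

A distance leaves open how much bond is actually there, so that needs its own measure. The saddle point carries a C6-C1 bond order of 0.28 at the transition state and a C8-C5 bond order of 0.33. C6-C1 has made 30% of its change in bond order, and C8-C5 has made 35% of its change in bond order. What of the bonds already present? The ring has a C4-C9 bond order of 1.45, a C6-C4 bond order of 1.41 and a C9-C8 bond order of 1.33, and partner B keeps a C1-C5 bond order of 2.28. On average the two forming bonds stand at 32% of their change in bond order, with a synchronicity of 0.91 at the transition state. The blind forecast that the transition state would be central does not hold: this is an early transition state.

That leaves the energies, and their terms must be fixed before any is quoted: energies are given in electronic energy at ωB97M-V/def2-TZVP//B3LYP-D3(BJ)/def2-SVP in the gas phase, unless something else is named, and a barrier is counted from the complex of the two partners. How is the cost of reaching the saddle point made up, counted from the separated molecules? The 19.3 kcal/mol of electronic energy to distort partner A, the 17.2 kcal/mol of electronic energy to distort partner B and the electronic interaction energy of -18.6 kcal/mol between them add up to the barrier of 17.9 kcal/mol in electronic energy above the separated molecules at B3LYP-D3(BJ)/def2-SVP in the gas phase. And what does the whole step come to? Between its two ends the calculation finds a reaction energy of -35.3 kcal/mol in electronic energy between the minima at the two ends of the path at ωB97M-V/def2-TZVP//B3LYP-D3(BJ)/def2-SVP in the gas phase. The last question is the height of the climb from the complex, and the answer is a barrier of 29.5 kcal/mol in electronic energy above the complex of the two partners at ωB97M-V/def2-TZVP//B3LYP-D3(BJ)/def2-SVP in the gas phase. The blind forecast of 22.0 kcal/mol for the barrier in electronic energy above the complex of the two partners at ωB97M-V/def2-TZVP//B3LYP-D3(BJ)/def2-SVP in the gas phase lies 7.5 kcal/mol under the calculated value.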